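What would somebody think on seeing `O=[C:5]1[N:3]=[CH:7][C:4]1(O)O` and, behind the arrow, `O=[C:5]=[N:3][CH:7]=[C:4](O)O`? The forecaster thought of a four-electron electrocyclic opening of the cyclobutene kind, with a heteroatom at one ring position. The drawn structures allow that reading. The reactant is a ring of four atoms, N3, C7, C4 and C5. C4 carries two hydroxyl groups, C5 carries the carbonyl oxygen, and a double bond joins N3 and C7. The bond C4-C5 breaks, and what remains is an open chain.

How high should the climb be? The forecaster reasoned that several features should make the opening easier than that of the all-carbon parent. It expected the carbonyl carbon to prefer a linear arrangement once it belongs to an isocyanate group, so that the product should lie well below the reactant. The two hydroxyl groups were expected to support the developing double bond at C4 and to help polarise the breaking bond. The ring nitrogen was thought to open a comparatively easy route. The forecaster concluded that the barrier should lie below that of the simple parent ring.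

How stretched should the breaking bond be at the top? The forecaster reasoned that openings of such rings usually show a characteristic stretch there, and it expected this one on the shorter side of that range since the step should release energy. Where along the way should the top sit? The forecaster pictured a geometry between the two ends, with the rearrangement of the double bonds incomplete, and guessed a central position.

Now to what has to be known, one item at a time. Is the saddle point a proper one, and does the path hold a stop on the way? The optimised saddle point carries a single imaginary frequency of 766i cm-1, and the path runs in one stage.

Next comes the length of the breaking bond, which needs its starting value beside it. The ring begins with a C4-C5 distance of 1.57 Å at the reactant end of the path. At the top the calculation finds a C4-C5 distance of 2.04 Å at the transition state. On that length, the forecast of 2.05 Å for C4-C5 was 0.01 Å too long, which counts as a hit.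

A length alone does not tell how much bonding is left, and for that a definition is needed: by bond order is meant the Wiberg bond order in the IAO basis, by charge the IAO charge, at B3LYP-D3(BJ)/def2-SVP. Across the ring there remains a C4-C5 bond order of 0.40 at the transition state. The other three ring bonds have a C4-C7 bond order of 1.21, a C7-N3 bond order of 1.44 and a C5-N3 bond order of 1.34. Do the two carbon atoms of the breaking bond change their charges on the way? The reactant has C4 with a charge of 0.32 e at the reactant end of the path and C5 with a charge of 0.43 e. The saddle point has C4 with a charge of 0.26 e at the transition state and C5 with a charge of 0.43 e. How far along is the breaking bond, then? C4-C5 stands at 56% of its change in bond order. As for the place of the saddle point on the path, the blind forecast that the transition state would be central holds: this is a central transition state.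

The energies remain, and they need a convention: the level is ωB97M-V/def2-TZVP//B3LYP-D3(BJ)/def2-SVP in the gas phase and the energies are given in electronic energy, unless something else is named; a barrier is counted from the minimum at the reactant end of the path. From end to end the computed path has a -21.2 kcal/mol reaction energy in electronic energy between the minima at the two ends of the path at ωB97M-V/def2-TZVP//B3LYP-D3(BJ)/def2-SVP in the gas phase. What does the way over the top cost? The opening meets a barrier in electronic energy above the minimum at the reactant end of the path at ωB97M-V/def2-TZVP//B3LYP-D3(BJ)/def2-SVP in the gas phase that comes to 30.5 kcal/mol. The blind forecast of 26.0 kcal/mol for the barrier in electronic energy above the minimum at the reactant end of the path at ωB97M-V/def2-TZVP//B3LYP-D3(BJ)/def2-SVP in the gas phase was 4.5 kcal/mol too low.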